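`N#CC/[CH:3]=[CH:2]/[CH2:7][B:8](Cl)Cl>>N#CC[C@H:3]([CH:2]=[CH2:7])[B:8](Cl)Cl`

`Clc1ccccc1/[CH:3]=[CH:2]/[CH2:7][B:8](Cl)Cl>>Clc1ccccc1[C@H:3]([B:8](Cl)Cl)[CH:2]=[CH2:7]`

The pair shown is made of two reactions of a single class: each time, from left to right as drawn, a 1,3-borotropic shift of an allylboron compound.

Both reactions have the same three-carbon chain, C3, C2 and C7, and the same boron atom, B8, which bears two chlorine atoms. On the left-hand side of the cyanomethyl member and of the 2-chlorophenyl member, B8 is bonded to the methylene end C7 of an alkene drawn trans. On the right-hand side of each stands an isomer of that compound, in which B8 is bonded to C3 and the chain ends in a terminal alkene. Between the two sides, B8-C3 forms and B8-C7 breaks. C2-C3 drops to a single bond, and C7-C2 rises to a double bond. C3, an alkene carbon on the left-hand side, is a stereocentre on the right-hand side, drawn as one enantiomer and bonded to B8, C2, one hydrogen and the varied group. That group is the one change between the members: the cyanomethyl member has a methylene carbon carrying a cyano group, and the 2-chlorophenyl member has a benzene ring with chlorine on the ring carbon next to the point of attachment. On both sides of each reaction, this group stands directly on C3, an atom whose bonds change.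

Two reaction energies within 1.0 kcal/mol of each other are too close to call; otherwise the more negative one is named as the lower; either member's reaction energy is a difference between the reactant and the product, each at its lowest located minimum: right-hand side less left-hand side; only the level changes; the reaction energies stay electronic and in the gas phase; at neither level is a structure relaxed again: reactants and products stand as optimised at B3LYP-D3(BJ)/def2-SVP.

Taken at B3LYP-D3(BJ)/def2-SVP, the reaction energy is 1.7 kcal/mol in the cyanomethyl member's case and 3.2 kcal/mol in the 2-chlorophenyl member's; the difference comes to 1.5 kcal/mol, and the lower value belongs to the cyanomethyl member.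

At ωB97M-V/def2-TZVP, 2.2 kcal/mol is computed as the reaction energy of the cyanomethyl member, 1.9 kcal/mol as that of the 2-chlorophenyl member: a difference of 0.3 kcal/mol, too close to call.

The 2-chlorophenyl member's reaction energy less the cyanomethyl member's equals the energy of an exchange on paper, in which the 2-chlorophenyl member's reaction runs forwards and the cyanomethyl member's backwards.

As the level changes, the cyanomethyl member's reaction energy shifts by +0.5 kcal/mol, the 2-chlorophenyl member's by -1.3 kcal/mol: the difference goes from +1.5 kcal/mol to -0.3 kcal/mol, a change of 1.8 kcal/mol.

In this class, where 130 pairs of 95 reactions are counted, this change of level shifts a reaction energy by 0.8 kcal/mol and the difference within a pair by 1.4 kcal/mol, median sizes; in eight pairs out of ten the difference changes by at most 2.2 kcal/mol; a lower member is named at B3LYP-D3(BJ)/def2-SVP in 105 pairs; at ωB97M-V/def2-TZVP that member stays lower in 97, gives way in none, and the call is too close in 8; the pairs counted for the class include this pair.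

Looking ahead to the next pair of this class, estimate the difference at ωB97M-V/def2-TZVP by the one at B3LYP-D3(BJ)/def2-SVP; eight times out of ten the two lie within 2.2 kcal/mol; of the 105 ranked pairs the ranking survives in 97; here the difference is no steadier than a single reaction energy, whose median shift is 0.8 kcal/mol against 1.4 kcal/mol; the accuracy of either level is not what these counts test.

This pair: a change of 1.8 kcal/mol in the difference, within the 2.2 kcal/mol that covers eight pairs in ten; the ranking that can be given at B3LYP-D3(BJ)/def2-SVP, with the cyanomethyl member lower, is too close to call at ωB97M-V/def2-TZVP.

How often such an estimate holds was counted on some computed cases of the class; for further cases it may hold less often.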